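`Fc1ccccc1[C@H:6]1[CH2:10][C@H:9]2[CH:11]=[CH:1][C@@H:7]1[CH:3]=[CH:4]2`

Take the drawn reactant and start with C6. It carries a fluorinated phenyl ring and one hydrogen, with the fluorine on the ring carbon next to the point of attachment. Its neighbour C10 is a bare methylene. Of these two bridge carbons, only C6 carries a group. What are they bonded to? C6 is bonded to the ring-junction carbon C7, and C10 to the ring-junction carbon C9. Each of those two junction carbons holds one hydrogen and has two further neighbours: C7 is joined to C1 and C3, and C9 to C11 and C4. Two alkene bridges run between them, one with the double bond C11-C1 and the other with the double bond C3-C4. So you are looking at three two-carbon bridges between C7 and C9, and only the bridge C6-C10 is saturated. Here is the step with all its labels: `Fc1ccccc1[C@H:6]1[CH2:10][C@H:9]2[CH:11]=[CH:1][C@@H:7]1[CH:3]=[CH:4]2>>Fc1ccccc1[CH:6]=[CH2:10].[cH:9]1[cH:11][cH:1][cH:7][cH:3][cH:4]1`.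

As drawn, from left to right, this step is a retro-Diels-Alder loss of an alkene from a bicyclooctadiene to an arene.

Which bonds have to change? C9-C10 breaks and C7-C6 breaks, two bonds in all. C6-C10 rises to a double bond, and that bridge leaves as the alkene bearing the fluorinated ring. The six carbons that remain make up benzene. The ring bonds C9-C11, C9-C4, C1-C7, C7-C3, C11-C1 and C3-C4 all end up as bonds of that benzene ring.

What can you work out from the structures alone? The forecaster reasoned that C7-C6 would stretch first. It expected the developing radical or partial positive character at C6 to spread into the attached ring. It reasoned that C9-C10 would lag, because that break would leave an unstabilized primary carbon. Both bonds were expected to go in one passage through a single transition state, with no intermediate on the way. The forecaster reasoned that the gain of the benzene ring should make the whole step strongly downhill. It judged that the new ring would be only partly developed at the transition state, and that this transition state should sit central. And the height? The forecaster argued that two single bonds would have to stretch with only partial compensation from the emerging ring. It thought that the aryl group would lower the cost, compared with an unsubstituted bridge.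

Now walk the path from the reactant end. The level is B3LYP-D3(BJ)/def2-SVP in the gas phase and the energies are given in electronic energy, unless something else is named; a barrier is counted from the minimum at the reactant end of the path. The charges are IAO charges and the bond orders are of Wiberg's kind, in the IAO basis. Which atoms do you watch? The two carbon pairs of the breaking bonds, C9-C10 and C7-C6. At 5% of the stretch of the path in which the bonds change the electronic energy at B3LYP-D3(BJ)/def2-SVP in the gas phase is 7.0 kcal/mol above the minimum at the reactant end of the path, with C9-C10 at 1.61 Å (bond order 0.92), C7-C6 at 1.81 Å (0.81).

How high is the top of the climb? The climb comes out as a barrier of 23.2 kcal/mol in electronic energy above the minimum at the reactant end of the path at B3LYP-D3(BJ)/def2-SVP in the gas phase. Beside it stands a barrier of 31.5 kcal/mol in electronic energy above the minimum at the reactant end of the path at ωB97M-V/def2-TZVP//B3LYP-D3(BJ)/def2-SVP in the gas phase. On that height, the blind forecast of 33.0 kcal/mol for the barrier in electronic energy above the minimum at the reactant end of the path at B3LYP-D3(BJ)/def2-SVP in the gas phase lies 9.8 kcal/mol over the calculated value.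

Where on the stretch does that top lie? The transition state lies at 46% of the stretch of the path in which the bonds change. The blind forecast that the transition state would be central holds: judged by how far the bond changes have come, the transition state is central.

What about the two breaking bonds, do they change in one sweep or one after the other? C7-C6 is half changed at 38% of the stretch of the path in which the bonds change, and C9-C10 is half changed at 52% of that stretch. For the sequence, the blind forecast that C7-C6 would change before C9-C10 along the path has the numbers leaning in its favour: they put C7-C6 ahead, though not by enough on every measure for a firm call.

Now go over the top and look once more at the same two bonds. At 74% of the stretch of the path in which the bonds change the electronic energy at B3LYP-D3(BJ)/def2-SVP in the gas phase is 12.8 kcal/mol above the minimum at the reactant end of the path, with C9-C10 at 2.26 Å (bond order 0.19), C7-C6 at 2.50 Å (0.12). At 74% of that stretch the path is not yet at its end: the energy there lies 26.8 kcal/mol above the minimum at the product end of the path. Overall the calculation finds a reaction energy of -14.0 kcal/mol in electronic energy between the minima at the two ends of the path at B3LYP-D3(BJ)/def2-SVP in the gas phase. The blind forecast that the path would run in one stage holds: the path has a single stage. On the same geometries the more reliable ωB97M-V/def2-TZVP gives this step a reaction energy of -7.0 kcal/mol.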